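The question is which bonds change in `C[N+:1]([B-:8](F)(F)[CH2:9][C:2](C(F)(F)F)=[CH2:5])=[CH2:6]>>C[N:1]([B:8](F)F)[CH2:6][CH2:5][C:2](C(F)(F)F)=[CH2:9]` and how large the barrier of this step is. C5-C6 forms. C9-B8 breaks. As drawn, from left to right, this step is a transfer of the allyl group from boron to the imine carbon within the adduct of an allylborane with an imine, over a ring of six, giving an aminoborane. In the reactant `[CH2:5]=[C:2]([CH2:9][B-:8](F)(F)[N+:1](=[CH2:6])C)C(F)(F)F`, B8 carries two fluorines, the methylene carbon C9 and N1, and it bears the formal negative charge. N1 bears the formal positive charge, a methyl group and a double bond to the methylene carbon C6. C9 is bonded to C2, which holds the trifluoromethyl group and a double bond to the methylene end C5. C2-C9 rises to a double bond, C5-C2 drops to a single bond and N1-C6 drops to a single bond. In the product `[CH2:9]=[C:2]([CH2:5][CH2:6][N:1](C)[B:8](F)F)C(F)(F)F`, no atom bears a formal charge, and B8 has three bonds, to two fluorines and N1. C6 and C5 are two methylene carbons in a chain from N1 to C2, and C9 is a methylene end on C2. The barriers told here are electronic energies, all at B3LYP-D3(BJ)/def2-SVP; no structure was relaxed in a solvent model: each such model acts on the gas-phase geometries as they are; as its zero a barrier has the reactant at its lowest located minimum. The barrier of this step is 9.4 kcal/mol in the gas phase, 9.9 kcal/mol in a conductor-like polarizable continuum model of toluene; the shift with the change of medium is +0.5 kcal/mol. Among the steps counted for the class, 81 in all, the median of the shifts is +1.2 kcal/mol, and +0.5 kcal/mol to +1.8 kcal/mol is the span of eight in ten; this step belongs to those counted and lies at the lower edge of that span. Where a further step of this class comes in, to get the barrier in the conductor-like model of toluene, add 1.2 kcal/mol to the one in the gas phase, plus or minus 0.7 kcal/mol (so far does the span reach from its median); that margin is on the change of medium alone; the margin of this class is larger than half of its median shift (0.7 kcal/mol against 1.2 kcal/mol): in eight of ten counted steps the barrier shifts the same way, by +0.5 kcal/mol at one end and +1.8 kcal/mol at the other. Carried out on this step, the rule gives 9.4 kcal/mol plus 1.2 kcal/mol, that is 10.6 kcal/mol; the barrier computed in the conductor-like model of toluene is 9.9 kcal/mol, and that leaves 0.7 kcal/mol, inside the margin; without the 1.2 kcal/mol of the rule the gap is 0.5 kcal/mol, the smaller of the two: here the 1.2 kcal/mol takes the estimate further off.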